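We put the molecule on the board: `O=C(Nc1ccc(OC(F)(F)F)cc1)N1CCC2(CC1)OC[CH2:3][N:5]([C:7]([c:4]1c(F)ccc[c:1]1F)=[O:6])[CH2:2]2`. We start at the far end, at the trifluoromethoxy group, and cross its benzene ring to the urea nitrogen. From there we step through the urea carbonyl into the piperidine ring and across it to the spiro carbon, which that ring shares with a ring holding oxygen. Leaving the spiro carbon through C2, we arrive at N5, which also carries C3 and the acyl carbon C7. C7 bears O6 and joins C4 of a second benzene ring, with fluorine on C1 and on the other ortho carbon. The motion is a rotation about the carbon-nitrogen bond of a tertiary amide. We mark C7-N5 on the board as the moving part. The neural network potential OrbMol v2 gave the energies and geometries.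

The forecaster looked at this drawing and reasoned outward from the amide. The forecaster gave C7-N5 partial double character, with the lone pair on N5 feeding the carbonyl, and pictured a transition state where that overlap was broken, N5 pyramidalized and the bond stretched toward a single bond. The fluorinated ring was judged to sit strongly twisted from the carbonyl plane and to donate little, while its pull on electrons made C7 hungrier and pushed the barrier somewhat above that of a plain benzamide. Its faces, rather than its edges, were taken to point at C2 and C3, so little crowding was thought to be released on turning. The ring oxygen was expected to make N5 a slightly poorer donor and trim the barrier a little, and the spiro centre beside C2 was thought to leave the two rotamers almost level. With nothing around the gas-phase molecule to stabilize the polar amide, the forecaster placed the barrier below its value in a polar medium and settled on a figure.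

Now we write the calculated geometry beside that reasoning. In the first minimum C2 stands on the side of O6, and in the second minimum C3 does. At the transition state the torsion angle O6-C7-N5-C2 comes to 69°; it is about -5° in the first minimum and about 175° in the second minimum. The dihedral angle O6-C7-N5-C3 is about -175° in the first minimum, -65° at the transition state and about 5° in the second minimum. At the saddle point C2 and C3 straddle the carbonyl plane and lean toward O6. In the first minimum C7-N5 is 1.36 Å, at the saddle point 1.43 Å, in the second minimum 1.36 Å. The guess for the axis at the transition state, 1.45 Å, proved 0.02 Å too long. The angle sum at N5 reads about 345° at the saddle, against 359° in the first minimum and 359° in the second minimum. C7-O6 is 1.22 Å in the first minimum, 1.20 Å at the saddle and 1.22 Å in the second minimum. At the saddle point C7-C4 reads 1.50 Å; it is 1.51 Å in the first minimum and 1.51 Å in the second minimum. The group joined through C7-C4 turns as well, and at the transition state the departure from flat about C7-C4 comes to about 50°; it is about 85° in the first minimum and about 70° in the second minimum. The potential was fitted to ωB97M-V in def2-TZVPD. We turn from geometry to the energy column. Counting starts at the starting minimum, in gas-phase electronic energy, save where noted. We read a climb of 21.3 kcal/mol in electronic energy to the saddle point and a barrier of 21.4 kcal/mol in free energy at 298 K, low modes treated after Grimme. The path was traced from a single starting conformer. On the barrier in electronic energy the forecaster offered 16.0 kcal/mol, which is 5.3 kcal/mol too low. Just one of the two ways over the top was followed. The end lies at -0.4 kcal/mol in electronic energy against the start, which counts as level, and the free energy of the step at 298 K comes to -0.3 kcal/mol.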